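Take the step as drawn and read off the groups on its reacting atoms: `C[C:7](=[O:5])[C@@H:4](CC#N)[Si:1](C)(C)C>>C/[C:7]([O:5][Si:1](C)(C)C)=[CH:4]/CC#N`. The step drawn here, read from left to right, is a 1,3-shift of a silyl group from carbon to oxygen.

What do you see on the left? The reactant `C[C:7](=[O:5])[C@@H:4](CC#N)[Si:1](C)(C)C` is a ketone: C7 carries a methyl group, a double bond to O5 and a single bond to C4. And what sits on C4? You count four partners: C7, one hydrogen, a cyanomethyl group and the silicon atom Si1, which bears three methyl groups. The drawing marks C4 as a stereocentre with a defined configuration.

Now turn to the right. The product `C/[C:7](=[CH:4]/CC#N)[O:5][Si:1](C)(C)C` is a silyl enol ether. Here O5 has two partners, C7 and Si1. C7 carries the methyl group, O5 and a double bond to C4. C4 is now an alkene carbon with one hydrogen and the cyanomethyl group, and its stereocentre is gone.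

Which bonds change? Si1-O5 is the new bond, and Si1-C4 is lost: Si1 passes from C4 to O5 with its three methyl groups. C4-C7 rises to a double bond. C7-O5 drops to a single bond.

One set of geometries, optimised at B3LYP-D3(BJ)/def2-SVP, serves both levels; all energies are electronic energies in the gas phase; a reaction energy is the difference between the reactant and the product, each at its lowest located minimum. This step's reaction energy is -14.6 kcal/mol at M06-2X/def2-TZVP and -12.3 kcal/mol at ωB97M-V/def2-TZVP, a shift of +2.3 kcal/mol. For this class (203 counted steps), the shift has a median of +2.9 kcal/mol, eight of ten from +2.5 kcal/mol to +3.4 kcal/mol; this step, one of those counted, lies under that span. For a further step of this class, add 2.9 kcal/mol to its reaction energy at M06-2X/def2-TZVP to estimate the one at ωB97M-V/def2-TZVP, give or take 0.5 kcal/mol (how far that span reaches from its median); the margin is on the shift between the two levels alone, not on how accurate either level is. This step by the rule: -14.6 kcal/mol plus 2.9 kcal/mol comes to -11.7 kcal/mol; the value computed at ωB97M-V/def2-TZVP is -12.3 kcal/mol; the difference, 0.6 kcal/mol, is outside the margin.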